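Everything we have to account for stands in one drawing: `CO[C:9]1=[C:4](C)[CH2:7][C:8](=O)[O:6][CH2:5]1>>CO[C:9]([C:4](C)=[CH2:7])=[CH2:5].O=[C:8]=[O:6]`. Two bonds have to break, C7-C8 and C5-O6. No bond forms between atoms that were apart. Instead C7-C4 rises to a double bond, C9-C5 rises to a double bond and O6-C8 rises to a double bond, while C4-C9 drops to a single bond. The ring of the reactant has six atoms, and it opens at two places. C8 and O6 leave as carbon dioxide, and C5, C9, C4 and C7 remain as a chain of four carbons, with the methoxy group on C9 and the methyl group on C4.

The step drawn here, read from left to right, is a retro-hetero-Diels-Alder loss of carbon dioxide from a 3,6-dihydro-2-pyranone to a diene.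

So what do we mean when we say "the barrier" of this step? How high is the saddle point, from which minimum do we take the climb, and what becomes of the number when we change the level or place a continuum around the molecule?

We need a convention on the board before the first energy. The level is ωB97M-V/def2-TZVP//B3LYP-D3(BJ)/def2-SVP in the gas phase and the energies are given in electronic energy, unless something else is named; a barrier is counted from the reactant at its lowest located minimum. For this saddle point, the calculation arrives at a barrier in electronic energy above the reactant at its lowest located minimum at ωB97M-V/def2-TZVP//B3LYP-D3(BJ)/def2-SVP in the gas phase that comes to 43.6 kcal/mol.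

One molecule goes in, so there are no two partners to hold apart. The path through the saddle point does have a minimum at its reactant end, and that minimum is a starting point of its own. Here we write a barrier in electronic energy above the minimum at the reactant end of the path at ωB97M-V/def2-TZVP//B3LYP-D3(BJ)/def2-SVP in the gas phase that comes to 43.6 kcal/mol.

Now we hold the geometries fixed and ask what other levels make of the same saddle point. Keeping the structures of the saddle point and of the minima on both sides as B3LYP-D3(BJ)/def2-SVP gave them, the barrier in electronic energy above the reactant at its lowest located minimum in the gas phase is 37.9 kcal/mol at B3LYP-D3(BJ)/def2-SVP, 44.2 kcal/mol at M06-2X/6-311+G(d,p), 47.3 kcal/mol at M06-2X/6-31G(d), 45.7 kcal/mol at ωB97X-D/def2-SVP and 43.6 kcal/mol at ωB97M-V/def2-TZVP.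

Each shift is taken against the level that produced the geometries, and we go through them one at a time. In electronic energy in the gas phase, the change from B3LYP-D3(BJ)/def2-SVP to M06-2X/6-311+G(d,p)//B3LYP-D3(BJ)/def2-SVP raises the barrier, counted from the reactant at its lowest located minimum, by 6.3 kcal/mol. Next on the board, in electronic energy in the gas phase, the change from B3LYP-D3(BJ)/def2-SVP to M06-2X/6-31G(d)//B3LYP-D3(BJ)/def2-SVP raises the barrier, counted from the reactant at its lowest located minimum, by 9.4 kcal/mol. And for the third comparison, in electronic energy in the gas phase, the change from B3LYP-D3(BJ)/def2-SVP to ωB97X-D/def2-SVP//B3LYP-D3(BJ)/def2-SVP raises the barrier, counted from the reactant at its lowest located minimum, by 7.8 kcal/mol.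

What happens to the climb once the molecule has a continuum around it? We have two media, each with two models. Going from the gas phase to a conductor-like polarizable continuum model of acetonitrile at B3LYP-D3(BJ)/def2-SVP, in electronic energy, lowers the barrier, counted from the reactant at its lowest located minimum, by 4.0 kcal/mol, and going from the gas phase to the SMD (solvation model based on density) continuum model of acetonitrile at B3LYP-D3(BJ)/def2-SVP, in electronic energy, lowers the barrier, counted from the reactant at its lowest located minimum, by 3.4 kcal/mol. For the other medium, going from the gas phase to a conductor-like polarizable continuum model of toluene at B3LYP-D3(BJ)/def2-SVP, in electronic energy, lowers the barrier, counted from the reactant at its lowest located minimum, by 2.1 kcal/mol, and going from the gas phase to the SMD (solvation model based on density) continuum model of toluene at B3LYP-D3(BJ)/def2-SVP, in electronic energy, lowers the barrier, counted from the reactant at its lowest located minimum, by 1.5 kcal/mol.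

Where does the step lead? It ends at the diene `C=C(C)C(=C)OC` and carbon dioxide `O=C=O`. We close the board with a reaction energy in electronic energy between the minima at the two ends of the path at ωB97M-V/def2-TZVP//B3LYP-D3(BJ)/def2-SVP in the gas phase that comes to -4.7 kcal/mol, and beside it stands a reaction energy in electronic energy between the minima at the two ends of the path at B3LYP-D3(BJ)/def2-SVP in the gas phase that comes to -5.0 kcal/mol.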